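`C=[C:3]([O:9]C)/[C:4](N)=[C:1](\C)O>>C=[C:3]=[C:4](N)[C@@:1](C)(O)[O:9]C` Which carbon of the chain, the one bearing the amino group among them, is most negative at the transition state of the three places? As drawn, the reactant `C=[C:3]([O:9]C)/[C:4](N)=[C:1](\C)O` is a diene with a methoxy group on one inner carbon, an amino group on the next and a hydroxyl and a methyl group on the enol carbon; the product `C=[C:3]=[C:4](N)[C@@:1](C)(O)[O:9]C` is an allene. The methoxy oxygen changes its carbon: C1-O9 forms and C3-O9 breaks, within a ring of four reacting atoms.

Atom by atom, the IAO charge, at B3LYP-D3(BJ)/def2-SVP, in e at the reactant end of the path, then at the transition state, then at the product end: C1 0.14, 0.40, 0.41; C4 0.02, -0.13, 0.05; C3 0.20, 0.16, -0.07; O9 -0.35, -0.29, -0.39. C4 is the carbon that bears the amino group, set between the two carbons that exchange the methoxy oxygen, and of the three places it is at the transition state that C4 is most negative: by 0.15 e against the reactant end of the path, by 0.18 e against the product end. C1 is the enol carbon with the hydroxyl and the methyl group, the one to which the methoxy oxygen O9 becomes attached; the largest shift toward positive charge among the labelled atoms on the way to the transition state is C1's: 0.26 e.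

The Wiberg bond orders (IAO basis, at B3LYP-D3(BJ)/def2-SVP) of the bonds that change, again at the reactant end of the path, the transition state and the product end: C1-O9 0.01, 0.58, 0.96; C3-O9 1.02, 0.61, 0.00; C4-C1 1.63, 1.01, 0.92; C3-C4 1.03, 1.44, 1.78. O9, the methoxy oxygen, is an end of both bonds that are made or unmade, and of the bonds that form or break, C1-O9, which forms, has come furthest at the transition state, 60% of its change in bond order, and C3-O9, which breaks, least, 40%. The transition state has a single imaginary frequency of 540i cm-1; of the stretching of the two forming and breaking bonds in that mode C3-O9 makes up the largest share, 70%. Reactant end of the path, transition state, product end: in that order, the sum of the Wiberg orders of the changing bonds that end at one atom: C4 (C4-C1 and C3-C4): 2.66, 2.45, 2.70, the transition state's the lowest of the three; C1 (C1-O9 and C4-C1): 1.64, 1.59, 1.88, the transition state's neither the lowest nor the highest of the three by as much as 0.10. Of every 100 labelled atoms, in the steps computed for this set as this one was, that have two or more changing bonds and are more negative at the transition state than at either end of the path, the sum of these bonds' orders is lowest at the transition state, by 0.10 or more against both ends, in 95, neither lowest nor highest by that much in 5, and highest in 0; C4 is one of the 95 with the lowest sum at the transition state. For the passage of the methoxy group from the diene carbon to the enol carbon the calculation gives a barrier of 67.7 kcal/mol in electronic energy above the minimum at the reactant end of the path at ωB97M-V/def2-TZVP//B3LYP-D3(BJ)/def2-SVP in the gas phase.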